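A: On seeing `Cc1cc(C)[c:8]([O-:3])c(-n2c(N)nc3ccccc32)c1.CNC(=O)[CH2:9][Cl:1]>>CNC(=O)[CH2:9][O:3][c:8]1c(C)cc(C)cc1-n1c(N)nc2ccccc21.[Cl-:1]`, the forecaster pictured a single backside attack of O3 at C9 with chloride leaving.

B: This is a substitution of halide by an aryloxide. The anion on the left is the substrate, and its neutral partner is the chloroacetamide. What barrier did the forecaster reason toward?

A: It reasoned that the ion should bind strongly to the polar amide. It expected the transition state to lie near or somewhat below the separated partners in electronic energy. The forecaster thought the entropy lost on bringing two species together would make up the bulk of the free energy barrier.

B: What would shift that estimate?

A: The forecaster argued that the amide carbonyl should help by mixing its acceptor orbital with the breaking bond. It thought the phenoxide would be a fairly weak nucleophile, with its charge spread into the ring and toward the heteroaryl substituent. The ortho methyl group and the twisted heteroaryl ring should hinder O3 somewhat, and an internal contact with the amino group should be partly lost. The forecaster concluded that these effects should raise the transition state moderately.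

B: And the two bonds at the transition state?

A: It pictured C9-Cl1 stretched beyond a normal length, and it expected O3-C9 to be long beside the product ether.

B: Now the calculation.

A: The zero is the separated molecules, the scale gas-phase free energy (298 K, 1 atm, low modes after Grimme), unless said otherwise. Geometries and energies were computed with OrbMol v2, a neural network potential.

B: How do the two sides compare?

A: The calculation has a 9.1 kcal/mol reaction energy between the separate, relaxed molecules of the two sides.

B: How high is the barrier?

A: It comes out as a 17.8 kcal/mol barrier. The blind forecast of 7.0 kcal/mol for the barrier lies 10.8 kcal/mol under the calculated value. Only one starting conformer was followed.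

B: What does the saddle point look like?

A: Charges and Wiberg bond orders are those of GFN2-xTB. The structure there has O3-C9 with a bond order of 0.37 at the transition state and C9-Cl1 with a bond order of 0.43. Beside them stands C8-O3 with a bond order of 1.22.

B: And the charges?

A: The substrate has given up charge at the transition state, and the chloroacetamide has taken up charge at the transition state.

B: What of the breaking bond?

A: The computed structures put C9-Cl1 at 1.78 Å at the reactant end of the path beside C9-Cl1 at 2.29 Å at the transition state. The forecast of 2.20 Å for C9-Cl1 is 0.09 Å shorter than the calculated value.

B: And the forming bond?

A: The product has O3-C9 at 1.44 Å at the product end of the path, and the saddle point shows O3-C9 at 1.98 Å at the transition state. The forecast of 2.00 Å for O3-C9 is 0.02 Å longer than the calculated value. The potential was trained to reproduce ωB97M-V/def2-TZVPD results. The uphill reaction energy belongs to the gas phase, where nothing solvates the small halide ion; in a polar solvent such an alkylation as a rule runs downhill.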